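`C/[CH:2]=[N+:7](/C)[O-:5].NC(=O)[CH:4]=[CH2:6]>>C[C@H:2]1[N:7](C)[O:5][C@H:4](C(N)=O)[CH2:6]1`

`C=C/[CH:2]=[N+:7](/C)[O-:5].NC(=O)[CH:4]=[CH2:6]>>C=C[C@H:2]1[N:7](C)[O:5][C@H:4](C(N)=O)[CH2:6]1`

Each of the two reactions drawn here, read from left to right, is a 1,3-dipolar cycloaddition of a nitrone to an alkene.

Both reactions use the same alkene, in which C4 carries a carbamoyl group and C6 is an unsubstituted methylene end. Both nitrones also share a core: C2 is doubly bonded to N7, and N7 bears a methyl group and O5, with a formal positive charge on N7 and a formal negative charge on O5. In the methyl member and the vinyl member alike, two bonds form, C2-C6 and O5-C4, and no bond breaks outright. C2-N7 drops to a single bond, C6-C4 drops to a single bond, and the formal charges on N7 and O5 disappear. The one group that is changed sits directly on C2, an atom that gains a bond: the methyl member has a methyl group there, the vinyl member a vinyl group. The carbon-carbon double bond of that vinyl group lies outside the reacting atoms and remains in the product. Each product is a saturated five-membered ring running through C2, N7, O5, C4 and C6, with the oxygen and nitrogen adjacent. It keeps the methyl group on N7, the carbamoyl group on C4 and the changed group on C2.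

Each structure is the one optimised in the gas phase, and the solvent model is laid on it by a single point; at 1.0 kcal/mol or less a gap counts as too close to call; the zero of both barriers is the separated molecules; the barriers are told in electronic energy, all of them at B3LYP-D3(BJ)/def2-SVP.

In the gas phase the calculation gives 2.6 kcal/mol for the methyl member and 5.6 kcal/mol for the vinyl member: the methyl member has the lower one, by 3.0 kcal/mol.

In a conductor-like polarizable continuum model of toluene the barrier is 5.3 kcal/mol for the methyl member and 8.4 kcal/mol for the vinyl member; the gap is 3.1 kcal/mol, and the lower barrier is the methyl member's.

The methyl member's barrier moves by +2.7 kcal/mol from the gas phase to the conductor-like model of toluene, the vinyl member's by +2.8 kcal/mol; the vinyl member's barrier less the methyl member's makes a gap of +3.0 kcal/mol before the change and of +3.1 kcal/mol after, a move of 0.1 kcal/mol.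

Over 161 counted pairs, made of 208 reactions of this class, a barrier's move has a median size of 1.5 kcal/mol, a gap's move one of 0.2 kcal/mol, and eight of ten gaps move by no more than 0.5 kcal/mol; counted over the 97 pairs whose gap is called in the gas phase: the same order in the conductor-like model of toluene in 87, the other order in none, too close to call in 10; this pair is one of those counted.

Turning to a further pair of the class, the gap in the conductor-like model of toluene is usually found within 0.5 kcal/mol of the gap in the gas phase; against a gap's 0.2 kcal/mol, a barrier's own median move is 1.5 kcal/mol: twice as much or more; these numbers are on the change of medium alone, not on how true the continuum model is.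

This pair's gap moves by 0.1 kcal/mol, within the 0.5 kcal/mol that eight of ten keep; the methyl member has the lower barrier in the gas phase and in the conductor-like model of toluene alike: the order holds.

How often such an estimate holds was counted on some computed cases of the class; for further cases it may hold less often.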